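Start from the drawing: `C/[CH:4]=[CH:1]/[CH:9]=[CH2:8].C[C:3](C(=O)C(F)(F)F)=[CH2:5]>>C[C@@H:4]1[CH:1]=[CH:9][CH2:8][CH2:5][C@@:3]1(C)C(=O)C(F)(F)F`. In the diene `[CH2:8]=[CH:9]/[CH:1]=[CH:4]/C` a methyl group sits on C4, and C8 is a methylene end carrying no substituent. In `[CH2:5]=[C:3](C)C(=O)C(F)(F)F` C3 carries a methyl group and a trifluoroacetyl group, and C5 is a methylene end. C8-C5 and C4-C3 are the two new bonds, and a six-membered ring closes. C1-C4, C8-C9 and C5-C3 each drop to a single bond, and C9-C1 rises to a double bond. As drawn, from left to right, this step is a Diels-Alder reaction. The transition state in the calculation is exo, with the trifluoroacetyl group as the reference group, and s-cis.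

How high is this step? And which number do I mean by "the barrier" once the kind of energy or the starting point changes? The setting, unless another is named: electronic energy, ωB97M-V/def2-TZVP//B3LYP-D3(BJ)/def2-SVP, the gas phase, with a barrier measured from the separated molecules. The calculation gives a barrier of 17.5 kcal/mol at ωB97M-V/def2-TZVP//B3LYP-D3(BJ)/def2-SVP in the gas phase, in electronic energy, above the separated molecules.

Now up the ladder of energy kinds, same saddle point each time. With zero-point energy included, the step has a barrier of 19.4 kcal/mol at ωB97M-V/def2-TZVP//B3LYP-D3(BJ)/def2-SVP in the gas phase, in electronic energy with zero-point energy, above the separated molecules. Enthalpy brings a barrier of 18.7 kcal/mol at ωB97M-V/def2-TZVP//B3LYP-D3(BJ)/def2-SVP in the gas phase, in enthalpy, above the separated molecules. Free energy brings a barrier of 32.6 kcal/mol at ωB97M-V/def2-TZVP//B3LYP-D3(BJ)/def2-SVP in the gas phase, in free energy (harmonic, 1 atm), above the separated molecules. The treatment of the low modes comes next, with a barrier of 33.3 kcal/mol at ωB97M-V/def2-TZVP//B3LYP-D3(BJ)/def2-SVP in the gas phase, in free energy (low modes after Grimme, 1 atm), above the separated molecules.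

Note for later: the standard state of a free energy for dissolved species is the fixed concentration of each species to which that free energy is referred. Changing the reference gives a barrier of 30.7 kcal/mol at ωB97M-V/def2-TZVP//B3LYP-D3(BJ)/def2-SVP in the gas phase, in free energy (harmonic, 1 M), above the separated molecules. With the low modes treated as before, the same change gives a barrier of 31.4 kcal/mol at ωB97M-V/def2-TZVP//B3LYP-D3(BJ)/def2-SVP in the gas phase, in free energy (low modes after Grimme, 1 M), above the separated molecules.

Where does the count start? The two partners also form a complex, and that minimum is the other zero. From the complex the calculation has a barrier of 17.6 kcal/mol at ωB97M-V/def2-TZVP//B3LYP-D3(BJ)/def2-SVP in the gas phase, in electronic energy, above the complex of the two partners. In free energy the same zero carries a barrier of 21.5 kcal/mol at ωB97M-V/def2-TZVP//B3LYP-D3(BJ)/def2-SVP in the gas phase, in free energy (harmonic, 1 atm), above the complex of the two partners. Counted from the complex of the two partners the barrier in electronic energy at B3LYP-D3(BJ)/def2-SVP in the gas phase is 2.7 kcal/mol higher than counted from the separated molecules. Keep basis-set superposition in mind: with a double-zeta basis, partners that sit close use each other's basis functions, so the complex and the saddle point both come out a few kcal/mol too low relative to the separated molecules.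

And where does the step lead? The path ends with a reaction energy of -31.5 kcal/mol at B3LYP-D3(BJ)/def2-SVP in the gas phase, in electronic energy, between the minima at the two ends of the path. The step also has a reaction energy of -36.4 kcal/mol at ωB97M-V/def2-TZVP//B3LYP-D3(BJ)/def2-SVP in the gas phase, in electronic energy, between the minima at the two ends of the path.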